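Which bonds have to be made and broken in `N[C@@H:4]([CH2:5]O)[CH2:7][O:9]O>>N[C@H:4]([O:9]O)[CH2:7][CH2:5]O`, what barrier does this step have in each of two calculations, and what does that say for a next step of its kind?

The class of this step gathers steps that start from one molecule, drawn from two public data sets and recomputed alike, in each of which, as here, a carbon-carbon bond forms, a carbon-oxygen bond forms, a carbon-carbon bond breaks and a carbon-oxygen bond breaks.

In the steps of one class the same bonds change and the same ones share an atom; the members have at most 10 non-hydrogen atoms.

C7-C5 and C4-O9 have to form, and C4-C5 and C7-O9 have to break. The reactant `N[C@@H:4]([CH2:5]O)[CH2:7][O:9]O` is an open chain of three carbons, with C4 in the middle and C5 and C7 at its two ends. C4 is a stereocentre and bears an amino group and one hydrogen. C5 is a methylene end that carries a hydroxyl group. C7 is a methylene end that carries a hydroperoxy group, attached through O9, and the far oxygen of that group bears a hydrogen. The two end groups exchange their carbons: the hydroxymethyl arm passes from C4 to C7, and the hydroperoxy group passes from C7 to C4. At the saddle point the reacting atoms C4, C5, C7 and O9 form a ring of four atoms. In the product `N[C@@H:4]([CH2:7][CH2:5]O)[O:9]O`, C4 bears the hydroperoxy group through O9 beside its amino group, and C7 stands between C4 and C5 in a hydroxyethyl arm.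

Both barriers are electronic energies in the gas phase, counted from the minimum at the reactant end of the path, on geometries from B3LYP-D3(BJ)/def2-SVP.

79.4 kcal/mol at B3LYP-D3(BJ)/def2-SVP, 83.4 kcal/mol at ωB97M-V/def2-TZVP: this step's barrier moves by +4.0 kcal/mol between the two.

Its class, 95 steps computed alike, has a median of +4.9 kcal/mol for that change, with eight of ten from +1.5 kcal/mol to +8.1 kcal/mol: this step lies inside that span.

To estimate the barrier at ωB97M-V/def2-TZVP of a next step computed alike, take its barrier at B3LYP-D3(BJ)/def2-SVP, add the median of the class and keep 3.4 kcal/mol as allowance; eight of ten or more of the counted steps lay inside.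

If nothing is added, this step's barrier at B3LYP-D3(BJ)/def2-SVP is 4.0 kcal/mol off the one at ωB97M-V/def2-TZVP; with the median added the sum reads 84.3 kcal/mol and misses by 0.9 kcal/mol: within the allowance.

This step is one of the 95 steps counted.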